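In the reactant `FC(F)(F)C(F)(F)[C@H:3]([C:4]#[CH:5])[O:9][CH:6]=[CH2:1]`, the carbon C3 carries four different things: a hydrogen, a pentafluoroethyl group, the ethynyl unit made of C4 and C5, and the ether oxygen O9. The alkyne ends in a hydrogen on C5. On the other side of O9 stands a vinyl group, C6 joined to the methylene end C1. The atoms C1, C6, O9, C3, C4 and C5 make up a chain of six, and in the product `FC(F)(F)C(F)(F)[CH:3]=[C:4]=[CH:5][CH2:1][CH:6]=[O:9]` the two ends of that chain are joined. C1-C5 forms and O9-C3 breaks. C6-O9 rises to a double bond, which gives an aldehyde, and C1-C6 drops to a single bond. C3-C4 rises to a double bond while the triple bond C4-C5 is drawn as a double bond in the product, so that C3, C4 and C5 become an allene. At the transition state the reacting atoms form a ring of six atoms.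

From the structures alone, the forecaster reasoned that six electrons would be reorganised at once in this cyclic array, so that the path should run without a discrete intermediate. The forecaster argued that the perfluorinated group on C3 would penalise any positive character arising there as the oxygen leaves. It reasoned that the two carbon termini should therefore begin bonding while the carbon-oxygen bond was still short, so the new carbon-carbon bond was expected to change before the breaking one. The same group was expected to stiffen the breaking bond and to oppose charge separation, and the forecaster thought that the terminal alkyne would offer no compensation, so that the barrier should lie slightly above what the forecaster judged usual for aliphatic rearrangements of this family. The forecaster pictured a saddle point roughly midway between reactant and product, and so the guess was a central transition state.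

Two conventions are needed for following the path. For the energies, the level is B3LYP-D3(BJ)/def2-SVP in the gas phase and the energies are given in electronic energy, unless something else is named; a barrier is counted from the minimum at the reactant end of the path. For the bonds, by bond order is meant the Wiberg bond order in the IAO basis.

The place to look at the reactant end is the gap between the two carbon termini and the ether bond at C3: 3% into the stretch of the path in which the bonds change, the electronic energy at B3LYP-D3(BJ)/def2-SVP in the gas phase stands at 13.3 kcal/mol above the minimum at the reactant end of the path; C1-C5 is 2.67 Å long (bond order 0.05), O9-C3 is 1.45 Å long (0.89). The next thing to look at is the same pair of bonds close behind the top of the profile. There, 49% into that stretch the energy stands at 24.8 kcal/mol; C1-C5 is 2.05 Å long (bond order 0.47), O9-C3 is 1.80 Å long (0.45).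

How high is the top itself? The path has a barrier in electronic energy above the minimum at the reactant end of the path at B3LYP-D3(BJ)/def2-SVP in the gas phase that comes to 25.6 kcal/mol. A single-point energy on the same geometries yields a barrier in electronic energy above the minimum at the reactant end of the path at ωB97M-V/def2-TZVP//B3LYP-D3(BJ)/def2-SVP in the gas phase that comes to 30.3 kcal/mol. Set against the first of these values, the blind forecast of 31.0 kcal/mol for the barrier in electronic energy above the minimum at the reactant end of the path at B3LYP-D3(BJ)/def2-SVP in the gas phase was 5.4 kcal/mol too high.

Where on the path does the top lie? In the calculation, the transition state comes at 43% of the stretch of the path in which the bonds change. The blind forecast that the transition state would be central does not hold: judged by how far the bond changes have come, the transition state is early.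

As for the number of stages, the forecast that the path would run in one stage holds: the path has a single stage.

There remains the sequence of the two sigma bonds. C1-C5 reaches half of its change at 50% of the stretch of the path in which the bonds change, and O9-C3 reaches half of its change at 47% of that stretch. Turning to the saddle point, at the transition state, O9-C3 and C1-C5 are about equally far along. The blind forecast that C1-C5 would change before O9-C3 along the path stays open: the calculation does not settle it.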